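`Brc1ccc([C:3]2=[CH:4][CH2:9][C:2](=[O:1])[CH2:8]2)cc1>>[O+:1]#[C-:2].Brc1ccc([C:3]([CH:4]=[CH2:9])=[CH2:8])cc1`

`Cl[C:3]1=[CH:4][CH2:9][C:2](=[O:1])[CH2:8]1>>[O+:1]#[C-:2].Cl[C:3]([CH:4]=[CH2:9])=[CH2:8]`

Each of the two reactions drawn here, read from left to right, is a cheletropic loss of carbon monoxide from a cyclic ketone to a diene.

In the 4-bromophenyl member and the chloro member alike, the reactant is a five-membered cyclic ketone with one carbon-carbon double bond in its ring. The carbonyl carbon C2 carries O1 and is joined to two methylene carbons, C8 and C9. C8 is bonded to C3, C9 is bonded to C4, and the ring double bond is C4-C3. Two bonds break, C9-C2 and C8-C2, and no bond forms between atoms that were unconnected. C2 departs with O1, and C2-O1 rises to a triple bond. Within the remaining carbon chain, C9-C4 and C3-C8 each rise to a double bond, and C4-C3 drops to a single bond. The one group that is changed stands on C3: a 4-bromophenyl group in the 4-bromophenyl member, a chloro group in the chloro member. C3 belongs to neither breaking bond; it is next to C8, an atom that loses its bond to C2. The products are carbon monoxide and an open-chain diene that retains the group on C3, with C8 and C9 as its two methylene ends.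

Both kinds of energy are asked on one set of geometries, optimised at B3LYP-D3(BJ)/def2-SVP, with the harmonic frequencies from there; gaps of 1.0 kcal/mol or less are left uncalled; the level B3LYP-D3(BJ)/def2-SVP and the gas phase hold for every barrier here; a barrier means, for both members, the height above the reactant at its lowest located minimum; zero-point-corrected means that the zero-point energy of the harmonic vibrations is added to the electronic energy. In electronic energy the barrier is 54.4 kcal/mol for the 4-bromophenyl member and 53.4 kcal/mol for the chloro member, a gap of 1.0 kcal/mol: too close to call. In the zero-point-corrected energy the calculation gives 52.0 kcal/mol for the 4-bromophenyl member and 50.9 kcal/mol for the chloro member; the chloro member's is the lower by 1.1 kcal/mol. Between electronic energy and the zero-point-corrected energy the two barriers move by -2.4 kcal/mol (the 4-bromophenyl member) and -2.5 kcal/mol (the chloro member); the chloro member's barrier less the 4-bromophenyl member's makes a gap of -1.0 kcal/mol before the change and of -1.1 kcal/mol after, a move of 0.1 kcal/mol. Taking the counted pairs of the class together, 320 pairs of 264 reactions, a barrier's move has a median size of 2.6 kcal/mol, a gap's move one of 0.1 kcal/mol, and eight of ten gaps move by no more than 0.2 kcal/mol; where the gap is called in electronic energy, in 131 pairs, the order holds in the zero-point-corrected energy in 125, turns in none and is too close to call in 6; the count holds this pair too. Turning to a further pair of the class, what the gap is in electronic energy serves as the estimate in the zero-point-corrected energy, and 0.2 kcal/mol is what eight of ten keep within; a barrier by itself moves by 2.6 kcal/mol in the median, at least twice as far as a gap (0.1 kcal/mol); these numbers are on the change of the kind of energy alone, not on how true the harmonic treatment is. Worked on this pair: a move of 0.1 kcal/mol, within the 0.2 kcal/mol that eight of ten keep; in electronic energy the two are too close to call; in the zero-point-corrected energy the chloro member has the lower barrier.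

How often such an estimate holds was counted on some computed cases of the class; for further cases it may hold less often.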